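The forecaster had before it only the two drawn structures, the list of bonds that change, and the level and medium at which the question was posed. The reactant is `[CH3:4][N:6]([O-:5])C(N)=[C:7]=[NH2+]`. The product is `[CH3:4]/[C:7](N)=C(/N)[N:6]=[O:5]`. It had no geometry of the saddle point and no energy. What anyone can read off the drawings is this. In the reactant the methyl carbon C4 is bonded to N6, which also bears the negatively charged oxygen O5, and C7 is the middle carbon of a cumulated unit that closes in a positively charged nitrogen. In the product the methyl group stands on C7, both formal charges are gone, and N6 and O5 are drawn with a double bond. C4-N6 breaks, C4-C7 forms, N6-O5 rises to a double bond, and the double bond from C7 to the positively charged nitrogen drops to a single bond. With labels the step reads `NC([N:6]([O-:5])[CH3:4])=[C:7]=[NH2+]>>N/C([N:6]=[O:5])=[C:7](\N)[CH3:4]`.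

The forecaster reasoned that the positively charged nitrogen next to C7 should make that carbon a strong acceptor for the methyl group. It thought that the oxide on N6 should help the nitrogen to give the methyl group up. Against this the forecaster argued that a migrating methyl group would have to part with its old bond before the new one gave much in return, and it expected a primary alkyl group to shift with more difficulty than hydrogen or an aryl group. Weighing the two sides, the forecaster concluded that the barrier should be neither small nor prohibitive. For the geometry the forecaster pictured C4 partly bonded to both N6 and C7, with the new carbon-carbon contact expected to be the longer of the two and the old carbon-nitrogen bond expected to be stretched beyond its single-bond length. The forecaster judged that breaking and making would be partial to a like extent, so it expected a central transition state.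

Now the saddle point as calculated. The reacting atoms form a ring of four atoms there, and the geometry shows 2.07 Å for C4-N6 and 2.23 Å for C4-C7 at the transition state. For what follows, by bond order is meant the Wiberg bond order in the IAO basis, by charge the IAO charge, at B3LYP-D3(BJ)/def2-SVP on the data set's geometries. The migrating carbon is held on both sides, with a bond order of 0.39 for C4-N6 at the transition state and a bond order of 0.40 for C4-C7. The bond from nitrogen to oxygen shows a bond order of 1.50 for N6-O5. On the share of its change that each bond has made: C4-N6 stands at 60% of its change in bond order, and C4-C7 stands at 37% of its change in bond order. By this measure breaking has gone further than making, where the forecaster had expected a like extent. On the average of the two: the two forming and breaking bonds have made 48% of their change in bond order on average. The charges assign a charge of -0.36 e on C4, a charge of 0.12 e on N6 and a charge of -0.08 e on C7.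

The question of height needs a convention: barriers are counted from the reactant as the data set optimised it on its own; unless something else is named they are given in electronic energy, in the gas phase, at B3LYP-D3/TZVP. The RGD1 data set reports no path followed from this saddle point at a DFT level; it assigned the saddle point to this reaction with a trained classifier; the energies, at B3LYP-D3/TZVP, are the set's own, and the bond orders and charges are ours, at B3LYP-D3(BJ)/def2-SVP on the set's geometries. The data set lists this step in the opposite direction: the side told here as the reactant is the one that it lists as the product, and the barrier told here is counted from the data set's own energies of the saddle point and of that side. What is and is not shown about the tie between this saddle point and its two sides is contained in those statements, and nothing further is claimed. The calculation gives a barrier in electronic energy at B3LYP-D3/TZVP in the gas phase (above the reactant as the data set optimised it on its own) that comes to 47.0 kcal/mol. Between the two sides it gives a reaction energy of -32.8 kcal/mol in electronic energy at B3LYP-D3/TZVP in the gas phase (between the molecules of the two sides, each as the data set optimised it on its own). For the back reaction the calculation gives a reverse barrier of 79.8 kcal/mol in electronic energy at B3LYP-D3/TZVP in the gas phase (above the product as the data set optimised it on its own).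

The verdicts can be taken item by item. On the breaking bond: the blind forecast of 1.95 Å for C4-N6 at the transition state is 0.12 Å shorter than the calculated value and counts as a hit. On the forming bond: the forecast of 2.10 Å for C4-C7 is 0.13 Å shorter than the calculated value and counts as a hit. On the position of the saddle point: the blind forecast that the transition state would be central holds: the transition state is central. On the barrier: the blind forecast of 23.0 kcal/mol for the barrier in electronic energy at B3LYP-D3/TZVP in the gas phase (above the reactant as the data set optimised it on its own) lies 24.0 kcal/mol under the calculated value.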